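In both reactions the same imine, `C/C=N/C`, meets a nitrile oxide, and the same five atoms close the new ring. For the trifluoromethyl member the reaction as drawn is `FC(F)(F)[C:7]#[N+:9][O-:1].C/[CH:3]=[N:2]/C>>C[C@@H:3]1[O:1][N:9]=[C:7](C(F)(F)F)[N:2]1C`; the hydrogen member starts from `[CH:7]#[N+:9][O-:1]` and ends at `C[C@@H:3]1[O:1][N:9]=[CH:7][N:2]1C`. Two bonds form in each: the carbon end of the nitrile oxide, C7, joins the imine nitrogen N2 in the new bond C7-N2, and its oxygen end, O1, joins the imine carbon C3 in the new bond O1-C3. As drawn, the C7-N9 triple bond becomes a double bond, and N2-C3 drops to a single bond. The product ring holds five atoms: C3, O1, N9, C7 and N2.

One thing differs: the group on C7, hydrogen in one member and trifluoromethyl in the other. C7 is itself a reacting atom, gaining the new bond to N2 and keeping its group throughout. O1 stands at the other end of the nitrile oxide, with N9 between it and C7. What does this one exchange do to the barrier? Which of the two new bonds answers to it at the transition state? And where does the step end?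

What follows is electronic energy at ωB97M-V/def2-TZVP on geometries from B3LYP-D3(BJ)/def2-SVP in the gas phase wherever nothing else is named, with each barrier counted from the separated molecules. Going from the hydrogen member to the trifluoromethyl member lowers the barrier in electronic energy above the separated molecules at ωB97M-V/def2-TZVP//B3LYP-D3(BJ)/def2-SVP in the gas phase by 6.0 kcal/mol, from 13.0 kcal/mol to 7.0 kcal/mol.

In both members the reacting atoms form a ring of five atoms at the transition state. Bond orders are Wiberg bond orders in the IAO basis, at B3LYP-D3(BJ)/def2-SVP. The group stands on C7. The bond to look at next is C7-N2. In length, C7-N2 at the transition state of the trifluoromethyl member, 1.93 Å, is shorter than that bond at the transition state of the hydrogen member, 2.00 Å. In bond order, the share of its change in bond order that C7-N2 has made at the transition state of the hydrogen member, 31%, and that at the transition state of the trifluoromethyl member, 33%, are about the same. The bond at the other end of the nitrile oxide is O1-C3. Its distance comes next: O1-C3 at the transition state of the hydrogen member, 2.57 Å, is shorter than that bond at the transition state of the trifluoromethyl member, 3.12 Å. For its bond order, the share of its change in bond order that O1-C3 has made at the transition state of the hydrogen member, 14%, is larger than that at the transition state of the trifluoromethyl member, 6%.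

How do the two new bonds stand against each other? At the transition state of the trifluoromethyl member, C7-N2 is further along than O1-C3. On the scale of the whole path, the transition state is early in both members.

Where does the step end? In the calculation, the reaction energy in electronic energy between the separate, relaxed molecules of the two sides at ωB97M-V/def2-TZVP//B3LYP-D3(BJ)/def2-SVP in the gas phase for the hydrogen member, -45.1 kcal/mol, is higher than that for the trifluoromethyl member, -50.9 kcal/mol. A second set of barriers stands beside the first: the barrier in electronic energy above the separated molecules at B3LYP-D3(BJ)/def2-SVP in the gas phase for the hydrogen member, 9.1 kcal/mol, is higher than that for the trifluoromethyl member, 2.1 kcal/mol.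

Does the O1-C3 distance at the transition state go along with the barrier here?

In this pair the lower barrier in electronic energy above the separated molecules at ωB97M-V/def2-TZVP//B3LYP-D3(BJ)/def2-SVP in the gas phase goes with the longer O1-C3 distance at the transition state.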